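In the azide `COC(=O)C[N:3]=[N+:9]=[N-:8]` a methylene group carrying the methyl ester sits on N3, and N8 stands at the free end of the three nitrogens, with N9 between them. The alkene `O=C[CH:4]=[CH2:6]` has a formyl group on C4, and C6 is a bare methylene end. In the second member the alkene is `CC(=O)N[CH:4]=[CH2:6]`, with an acetamido group joined to C4 through its nitrogen. The azide is the same in both members, and the one change is the group on C4. The reaction as drawn, `COC(=O)C[N:3]=[N+:9]=[N-:8].O=C[CH:4]=[CH2:6]>>COC(=O)C[N:3]1[N:9]=[N:8][C@@H:4](C=O)[CH2:6]1`, forms N3-C6 and N8-C4 and closes a five-membered ring. The varied group stands on an atom that gains a bond, and C6, the neighbour of C4, gains the other.

The forecaster reasoned that the nitrogen on C4 would feed electrons into the acetamido alkene. It reasoned that the acetyl group on that nitrogen would drain much of this donation. The forecaster judged that the aldehyde would lower the empty orbital of its alkene and place a large coefficient on C6. It argued that alkyl azides would pair better with acceptor-substituted alkenes than with weakly donating ones. The forecaster thought the aldehyde would be the stronger perturbation of the two. It reasoned that conjugation with the aldehyde would also stabilise the transition state. The forecaster expected the formyl member to have the lower barrier by a moderate margin.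

Unless something else is named, barriers are counted from the separated molecules and given in electronic energy, in the gas phase, at ωB97M-V/def2-TZVP//B3LYP-D3(BJ)/def2-SVP. On the order of the two members, the blind forecast that the formyl member would have the lower barrier holds: the barrier in electronic energy above the separated molecules at ωB97M-V/def2-TZVP//B3LYP-D3(BJ)/def2-SVP in the gas phase for the acetamido member, 19.1 kcal/mol, is higher than that for the formyl member, 13.8 kcal/mol. The blind forecast of 2.5 kcal/mol for the gap by which the formyl member would lie below the other, both barriers taken in electronic energy above the separated molecules at ωB97M-V/def2-TZVP//B3LYP-D3(BJ)/def2-SVP in the gas phase, came out 2.8 kcal/mol too small. Going from the formyl group to the acetamido group on C4, the barrier in electronic energy above the separated molecules at ωB97M-V/def2-TZVP//B3LYP-D3(BJ)/def2-SVP in the gas phase of the acetamido member lies 5.3 kcal/mol above that of the formyl member. Beside this stands a second pair of barriers: the barrier in electronic energy above the separated molecules at B3LYP-D3(BJ)/def2-SVP in the gas phase for the acetamido member, 10.9 kcal/mol, is higher than that for the formyl member, 6.4 kcal/mol.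

The transition states come next, and by bond order is meant the Wiberg bond order in the IAO basis, by charge the IAO charge, at B3LYP-D3(BJ)/def2-SVP. How far have N3-C6 and N8-C4 come at this point? The mean share of their change in bond order that the two forming bonds have made at the transition state of the formyl member, 35%, and that at the transition state of the acetamido member, 38%, are about the same, and the transition state is early in both members. How evenly do the two new bonds change? The synchronicity at the transition state of the acetamido member, 0.93, is larger than that at the transition state of the formyl member, 0.78.

Attention then goes to the atom that bears the varied group: the charge on C4 at the transition state of the acetamido member, -0.06 e, is more positive than that at the transition state of the formyl member, -0.23 e. The nitrogen bonding to that carbon is N8, and the charge on N8 at the transition state of the acetamido member, -0.19 e, is more negative than that at the transition state of the formyl member, -0.13 e.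

Where the step ends is the next question, and the reaction energy in electronic energy between the separate, relaxed molecules of the two sides at ωB97M-V/def2-TZVP//B3LYP-D3(BJ)/def2-SVP in the gas phase for the acetamido member, -32.5 kcal/mol, is lower than that for the formyl member, -29.5 kcal/mol.

The remaining carbon of the alkene is C6, the partner of N3, and the charge on C6 at the transition state of the acetamido member, -0.27 e, is more negative than that at the transition state of the formyl member, -0.20 e. Does the charge on C6 at the transition state go along with the barrier in this pair?

In this pair the lower barrier in electronic energy above the separated molecules at ωB97M-V/def2-TZVP//B3LYP-D3(BJ)/def2-SVP in the gas phase goes with the less negative charge on C6 at the transition state.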